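The groups at the reacting atoms can be read from the step as drawn, `C/[N:5]=[N:2]/[N:7](C)[CH2:3]O>>C/[N:5]=[N+:2](/[N-:7]C)[CH2:3]O`. A methyl group sits on N5. N7 carries a second methyl group and a hydroxymethyl group, whose carbon is C3. N2 stands between N5 and N7 and carries no group at all. A class means here the same pattern of bonds that form, break or change their order, between the same elements; its members are steps of two public data sets, computed anew.

What kind of molecule is the reactant, `C/[N:5]=[N:2]/[N:7](C)[CH2:3]O`? It is a triazene: an open chain of three nitrogen atoms, in the order N5, N2, N7, with a double bond between N5 and N2 and a single bond between N2 and N7. Every atom in it is drawn without a formal charge, and the molecule has no ring. C3 bears the hydroxyl oxygen and two hydrogens, and its fourth bond runs to N7, the nitrogen with three single bonds.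

Which bonds change? C3-N7 breaks and C3-N2 forms: one bond is lost, one new bond is made, and both involve C3. The hydroxymethyl group thereby passes from N7 to the neighbouring nitrogen N2, so the step is a shift across one nitrogen-nitrogen bond. The atoms on the two sides of the arrow are the same, so reactant and product are isomers. The hydroxyl group and the two methyl groups keep their bonds as drawn.

What is new in the product, `C/[N:5]=[N+:2](\[CH2:3]O)[N-:7]C`? N2 now bears the hydroxymethyl group and a formal positive charge. N7, left with its methyl group and its bond to N2, bears a formal negative charge.

On geometries from B3LYP-D3(BJ)/def2-SVP throughout: electronic energies in the gas phase, with barriers from the minimum at the reactant end of the path. This step's barrier is 70.0 kcal/mol at B3LYP/def2-SVP and 69.5 kcal/mol at B3LYP-D3(BJ)/def2-SVP: it moves by -0.5 kcal/mol. Over 59 steps of the class, computed alike, that change has a median of +0.3 kcal/mol; its middle eight tenths run from -0.6 kcal/mol to +0.7 kcal/mol: this step lies inside that span. The class's median move, +0.3 kcal/mol, is small: what counts on a next step of this class computed alike is the allowance: the barrier at B3LYP/def2-SVP with the median added came within 0.9 kcal/mol of the barrier at B3LYP-D3(BJ)/def2-SVP in eight of ten or more of these steps. This step's own sum, 70.3 kcal/mol, misses its barrier at B3LYP-D3(BJ)/def2-SVP by 0.8 kcal/mol: within the allowance; taken as it is, the barrier at B3LYP/def2-SVP misses that at B3LYP-D3(BJ)/def2-SVP by 0.5 kcal/mol; this step is itself among the 59 steps counted.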